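Notes to self on the azide plus alkyne case. What the forecaster could see: the two drawn reactants, the drawn product, the list of bonds that change, and what was being asked. What it could not see: any energy, any length, any bond order from the calculation.

The structures, for orientation: partner A is `C=C[N:4]=[N+:9]=[N-:2]`, which bears N2, N4 and N9, and partner B is `CC[C:6]#[C:7]C(=O)OC`, which bears C6 and C7. The whole reaction with labels is `C=C[N:4]=[N+:9]=[N-:2].CC[C:6]#[C:7]C(=O)OC>>C=C[n:4]1[n:9][n:2][c:6](CC)[c:7]1C(=O)OC`. N4 bears the vinyl group and N2 is the free end of the three-nitrogen chain. C7 bears the methyl ester group and C6 bears the ethyl group. N4-C7 forms and N2-C6 forms, so a five-membered ring closes in the product `C=Cn1nnc(CC)c1C(=O)OC`.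

Now the forecast. The forecaster reasoned that the three nitrogens add across the triple bond through one saddle point with no intermediate. It reasoned that the ester would make the alkyne electron-poor, and that C6 would be the electrophilic carbon. The forecaster mistook N2 for the nucleophilic end of the chain, which in an azide is the substituted nitrogen, here N4, so it expected N2-C6 to be the shorter of the two forming bonds at the saddle point. On the same premise, N4-C7 was expected to be the longer one, since the forecaster judged that pairing to be electronically poorer. On the height, the forecaster argued that the vinyl group and the ethyl group would each push the barrier up somewhat, while the ester should keep the alkyne reactive enough for a middling value. The forecaster pictured a ring still open and a triple bond only partly bent, and it concluded that the saddle point would sit in the middle of the path.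

Then the calculation, geometry to begin with. The optimised saddle point has an N4-C7 distance of 2.20 Å at the transition state, and the forecast of 2.35 Å for N4-C7 is 0.15 Å longer than the calculated value and counts as a hit. The other contact comes out as an N2-C6 distance of 2.22 Å. The forecast of 2.15 Å for N2-C6 is 0.07 Å shorter than the calculated value and counts as a hit. For reference, the ring in its finished state shows an N4-C7 distance of 1.38 Å at the product end of the path and an N2-C6 distance of 1.36 Å. The vibrational analysis gives a single imaginary frequency of 329i cm-1.

Energies next, with the convention stated once: unless something else is named, an energy here is an electronic energy at ωB97M-V/def2-TZVP on geometries from B3LYP-D3(BJ)/def2-SVP in the gas phase, and a barrier is counted from the complex of the two partners. The split into parts is worth keeping on file: the 16.3 kcal/mol of electronic energy to distort partner A, the 10.2 kcal/mol of electronic energy to distort partner B and the electronic interaction energy of -15.1 kcal/mol between them add up to the barrier of 11.4 kcal/mol in electronic energy above the separated molecules at B3LYP-D3(BJ)/def2-SVP in the gas phase. From the complex, the climb is a barrier in electronic energy above the complex of the two partners at ωB97M-V/def2-TZVP//B3LYP-D3(BJ)/def2-SVP in the gas phase that comes to 23.3 kcal/mol. On the height: the blind forecast of 20.0 kcal/mol for the barrier in electronic energy above the complex of the two partners at ωB97M-V/def2-TZVP//B3LYP-D3(BJ)/def2-SVP in the gas phase lies 3.3 kcal/mol under the calculated value. The far side of the path gives a -69.9 kcal/mol reaction energy in electronic energy between the minima at the two ends of the path at ωB97M-V/def2-TZVP//B3LYP-D3(BJ)/def2-SVP in the gas phase.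

Finally, how far the bonds have come at the saddle point. A word on definitions: the bond orders are of Wiberg's kind, in the IAO basis and the charges are IAO charges, at B3LYP-D3(BJ)/def2-SVP. The two new contacts carry an N4-C7 bond order of 0.25 at the transition state and an N2-C6 bond order of 0.27. In terms of progress, the two forming bonds have made 20% of their change in bond order on average. As for where the saddle point sits, the blind forecast that the transition state would be central does not hold: the transition state is early.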